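Start with the drawing and ask which groups sit on the reacting atoms: `[NH:3]=[CH2:7].[H]/N=[CH:2]\[CH:5](CN)[NH2:4]>>[H]/N=[CH:2]\[CH2:7][NH2:3].[H]/[N:4]=[CH:5]/CN`. A carbon-carbon bond forms, a hydrogen-nitrogen bond forms, a carbon-carbon bond breaks, a hydrogen-nitrogen bond breaks, a carbon-nitrogen single bond becomes a double bond and a carbon-nitrogen double bond becomes a single bond: this step and the other members of its class, steps that start from two molecules, taken from a public data set and computed anew, share this pattern of bonds. Of a structure only the changing bonds, and which of them have an atom in common, decide on membership; 10 non-hydrogen atoms is the largest member's size.

What are the two molecules? One is a bare imine: C7 carries two hydrogens, N3 carries one, and a double bond joins them. The other is a chain of three carbons with an imine at one end. C2 is the imine carbon, and its nitrogen bears one hydrogen. Next to it stands C5, which carries one hydrogen, an aminomethyl group and the amino nitrogen N4. N4 bears two hydrogens, and one of them is H4.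

Which bonds change? Between the carbons, C5-C2 breaks and C7-C2 forms. At the nitrogens, N4-H4 breaks and N3-H4 forms. C5-N4 rises to a double bond, and C7-N3 drops to a single bond. How many atoms take part? Six: H4, N4, C5, C2, C7 and N3, and at the saddle point they form a ring of six atoms.

What is new in the products? In one, C7 is a methylene carbon bonded to C2, and N3 is an amino nitrogen with two hydrogens. In the other, N4 bears a single hydrogen and is doubly bonded to C5.

Both barriers count from the separated molecules, at B3LYP-D3(BJ)/def2-SVP, with geometries and harmonic frequencies of that level, as ideal gases at 298.15 K and 1 atm each; in this class two molecules meet at the saddle point. To the electronic barrier are added the changes in zero-point energy and thermal enthalpy and the entropy term, which is minus the temperature times the change in entropy. In electronic energy the barrier is 48.8 kcal/mol, in free energy 60.0 kcal/mol: this step's correction comes to +11.2 kcal/mol. Taken alone the entropy term amounts to +13.1 kcal/mol; joining two freely moving molecules into one unit at the saddle point trades translation and rotation for vibration. 91 steps counted for the class: a median correction of +10.5 kcal/mol, four in five between +8.4 kcal/mol and +11.7 kcal/mol; this step's correction lies inside that range. With 10.5 kcal/mol added, the electronic barrier met the barrier in free energy within 2.1 kcal/mol in at least four of five counted steps; the same serves for a further step of the class. Tried on this step: 48.8 kcal/mol and 10.5 kcal/mol add up to 59.3 kcal/mol; the calculation gives 60.0 kcal/mol: 0.7 kcal/mol off, inside the margin.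

How often such an estimate holds was counted on some computed cases of the class; for further cases it may hold less often.

This step's electronic barrier is better taken from ωB97M-V/def2-TZVP, which on the same geometries gives 61.1 kcal/mol.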